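`N[C@H:8]([C:1]#[N:9])[CH2:3][CH2:7]O>>N[CH:8]=[C:1]=[N:9][C@@H:7](O)[CH3:3]` is the first reaction, and `C[C:6]1(C)C=N[N:2]=[C:12]1O>>[H]/[O+]=[C-:12]\[N:2]1N=C[C:6]1(C)C` is the second reaction. Which barrier stands higher, that of the open-chain cyano alcohol that rearranges into a chain of two cumulated double bonds, or that of the five-membered hydroxy ring that contracts to a four-membered ring, and how does the gap between them read in electronic energy and in free energy?

The first reaction starts from a short open chain. Four carbons stand in a row, with a cyano nitrogen at one end and a hydroxyl group at the other. C1 is the carbon of the cyano group, and N9 is its nitrogen, held to it by a triple bond. C8 is the next carbon along; it is a stereocentre that bears the amino group and one hydrogen. C3 is a methylene group between C8 and C7. C7 is a second methylene group; it bears the hydroxyl group, and one of its two hydrogens is H7.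

Two bonds form in the chain: C3-H7 and C7-N9. Two bonds break: C7-H7 and C8-C3. Read side by side, these four say that H7 passes from C7 to C3, that C3 parts from C8, and that C7 takes up N9. C1-N9 drops to a double bond, and C8-C1 rises to a double bond. C3 and C7 stay joined on both sides of the arrow. At the transition state the reacting atoms form a ring of six atoms, running through C8, C1, N9, C7, H7 and C3.

The product has a different skeleton. C8 now bears the amino group and its hydrogen, and it is joined by a double bond to C1, which is joined by a double bond to N9. N9 is singly bonded to C7, and C7 bears the hydroxyl group, one hydrogen and C3. C3 has become a methyl group that holds the former H7. The cyano group has gone, and in its place stands a row of three atoms with two cumulated double bonds. A methyl group is there that was absent at the start, and so is a carbon with oxygen and nitrogen on it. The stereocentre at C8 has gone, and C7 is the new stereocentre.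

The second reaction starts from a ring of five atoms: three carbons and two nitrogens next to each other. C6 is the ring carbon with two methyl groups. It is bonded to C12 and to a ring carbon with one hydrogen, and that carbon is joined by a double bond to the unlabelled ring nitrogen. This nitrogen is bonded to N2, and N2 is joined by a double bond to C12, which bears the hydroxyl group. The molecule carries no formal charge.

Here one bond forms, C6-N2, and one breaks, C6-C12. C6 thus trades C12 for N2 as its partner, and the ring closes on four atoms: C6, the carbon with one hydrogen, the unlabelled nitrogen and N2. N2-C12 drops to a single bond; C12 now stands outside the ring, on N2, and still holds the oxygen. The drawing gives that oxygen a double bond to C12, its hydrogen and a formal positive charge; C12 bears a formal negative charge. The two methyl groups remain on C6, and the double bond between the ring carbon and the unlabelled nitrogen stands on both sides of the arrow. A four-membered ring and a pair of opposite formal charges are there at the end that were absent at the start, and no hydrogen is labelled anywhere in the drawing.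

Set next to each other, the two drawings share a feature: in each, one carbon-carbon bond breaks and one carbon-nitrogen bond forms. In the ring compound a single carbon sits at both of these bonds; in the chain the two bonds share no atom. Each reactant holds a hydroxyl group and two nitrogens, and each product holds the same atoms as its reactant. The open chain has seven heavy atoms and the ring compound eight. The chain also has a triple bond, an amino group and a hydrogen that changes carbons; the ring compound has two methyl groups and ends with formal charges where the chain ends with none.

Side by side, one or more of the bonds that form or break in the first reaction end at a hydrogen atom, in the second reaction none does; both start from one molecule and end as one; the two are paired because their electronic barriers lie within 5.0 kcal/mol, their heavy atoms within three, they share no molecule and are not of one class.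

Each arrow joins a reactant on its left to a product on its right, with a saddle point on the path between them. Each barrier is counted from the minimum at the reactant end of the path; all stand at ωB97M-V/def2-TZVP on geometries from B3LYP-D3(BJ)/def2-SVP in the gas phase. Zero-point and thermal terms come from a frequency calculation at B3LYP-D3(BJ)/def2-SVP, at 298.15 K. From electronic energy to free energy, the first reaction's barrier in kcal/mol reads 99.5 (electronic energy), 94.0 (zero-point energy added), 94.2 (enthalpy), 94.3 (free energy, harmonic, 1 atm), 94.0 (free energy, low modes after Grimme, 1 M). The second reaction's barrier in kcal/mol: electronic energy 95.6; with zero-point energy 92.2; enthalpy 92.5; free energy (harmonic, 1 atm) 91.9; free energy (low modes after Grimme, 1 M) 91.9. From 1 atm to 1 M neither free-energy barrier moves: in each reaction one species becomes one saddle point. Apart from the standard state, the last step moves the first reaction's barrier by -0.3 and the second's by 0.0 kcal/mol: the low modes' treatment after Grimme.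

In electronic energy the first reaction's barrier is the higher by 3.9 kcal/mol, in free energy (low modes after Grimme, 1 M) by 2.1 kcal/mol: the gap has shrunk by 1.8 kcal/mol. Zero-point energy changes the first reaction's barrier less the second's by -2.1, the step to enthalpy by -0.1, the step to free energy by +0.7 and the last step by -0.3 kcal/mol: -1.8 kcal/mol in all, from +3.9 kcal/mol in electronic energy to +2.1 kcal/mol in free energy (low modes after Grimme, 1 M); a plus raises the first reaction's barrier against the second's. No other step moves the gap as far as zero-point energy does; among pairs of this kind (a hydrogen at the changing bonds in one reaction alone; both from one molecule to one) drawn as this one is, computed alike, in which one step leads at all, it is that step in 74 of every 100; what zero-point energy gives, the step to free energy takes back in part. With zero-point energy the first reaction's barrier changes by -5.5 and the second reaction's by -3.4 kcal/mol: the lower step, by 2.1 kcal/mol, is the first reaction's.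

C7-H7 breaks at the carbon that bears the hydroxyl group, at the hydroxyl end of the open chain. In the optimised structures, above 2,500 cm-1 the first reaction has eight modes in the reactant and seven at the saddle point, the second eight and eight; in both the first count equals the number of bonds to hydrogen atoms; in the first reaction one bond to hydrogen breaks, C7-H7, and one such mode is missing at the saddle point; in the second reaction none breaks and none is missing.

The open chain carries its hydrogens on carbon, on the amino nitrogen and on the hydroxyl oxygen; the five-membered ring carries them on its two methyl groups, on one ring carbon and on the hydroxyl oxygen. Within the two reactions, the first reaction's zero-point step has -3.6 from the modes above 2,500 cm-1 and -1.9 kcal/mol from all other modes together, the second's -0.4 and -3.0 kcal/mol: the part of the modes above 2,500 cm-1 is the lower in the first reaction, by 3.2 kcal/mol.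

H7 of the open chain is the one hydrogen whose bonds change across the two drawings. Read across the pair, as in 79 of 100 pairs of this kind, the reaction with a hydrogen among the atoms whose bonds form or break has the lower zero-point step; this share is counted over all pairs of the kind, and asks only which zero-point step is the lower. Stretches of bonds to hydrogen make up the modes above 2,500 cm-1; the first reaction's saddle point has one such stretch fewer than the reactant, that of the bond to hydrogen that breaks, and that stretch's zero-point energy comes off the barrier; all other modes together take back 1.1 kcal/mol of the 3.2 kcal/mol that the modes above 2,500 cm-1 put between the two zero-point steps.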